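In the reactant of `C=[CH:9][O:3][CH2:2][O:7]CN>>[O:3]=[CH2:2].C=[CH:9][O:7]CN`, a vinyl group stands on O3, with C9 as its carbon bonded to that oxygen. O3 is also bonded to the methylene carbon C2, and C2 carries O7 as its second oxygen. O7 bears a further methylene group, and that group ends in an amino group. Comparing the two sides of the equation, C9-O7 forms, C9-O3 breaks and C2-O7 breaks, and C2-O3 rises to a double bond. The vinyl group thus passes from O3 to O7, and C2 departs with O3 as formaldehyde. The saddle point of this step and the minima on both sides of it were optimised at B3LYP-D3(BJ)/def2-SVP, and at the saddle point the reacting atoms C9, O3, C2 and O7 form a ring of four atoms.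

Two questions stay open. How high is the barrier of this exchange, and how far does its value differ from one level of theory to another? What reaction energy goes with it at each level? What follows is electronic energy at B3LYP-D3(BJ)/def2-SVP in the gas phase wherever nothing else is named, with each barrier counted from the minimum at the reactant end of the path. On the optimised structures, the calculation finds a barrier of 72.5 kcal/mol in electronic energy above the minimum at the reactant end of the path at B3LYP-D3(BJ)/def2-SVP in the gas phase. The overall change of the step comes to a 12.3 kcal/mol reaction energy in electronic energy between the minima at the two ends of the path at B3LYP-D3(BJ)/def2-SVP in the gas phase.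

Every other level here is a single point on those optimised structures. The sequence begins with the level that keeps the basis set of the optimisation. That single point yields a barrier of 74.0 kcal/mol in electronic energy above the minimum at the reactant end of the path at B3LYP/def2-SVP//B3LYP-D3(BJ)/def2-SVP in the gas phase. For the overall change it gives a 12.5 kcal/mol reaction energy in electronic energy between the minima at the two ends of the path at B3LYP/def2-SVP//B3LYP-D3(BJ)/def2-SVP in the gas phase. Set against B3LYP-D3(BJ)/def2-SVP, B3LYP/def2-SVP//B3LYP-D3(BJ)/def2-SVP raises the barrier, counted from the minimum at the reactant end of the path, by 1.5 kcal/mol, both in electronic energy in the gas phase.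

Two further levels share a second basis set and differ in functional. The first of these yields a barrier of 74.9 kcal/mol in electronic energy above the minimum at the reactant end of the path at M06-2X/def2-TZVP//B3LYP-D3(BJ)/def2-SVP in the gas phase. Across the whole step it gives a 14.7 kcal/mol reaction energy in electronic energy between the minima at the two ends of the path at M06-2X/def2-TZVP//B3LYP-D3(BJ)/def2-SVP in the gas phase. Set against B3LYP-D3(BJ)/def2-SVP, M06-2X/def2-TZVP//B3LYP-D3(BJ)/def2-SVP raises the barrier, counted from the minimum at the reactant end of the path, by 2.4 kcal/mol, both in electronic energy in the gas phase.

The last single point brings a barrier of 72.2 kcal/mol in electronic energy above the minimum at the reactant end of the path at ωB97M-V/def2-TZVP//B3LYP-D3(BJ)/def2-SVP in the gas phase. The overall change there comes to a 13.1 kcal/mol reaction energy in electronic energy between the minima at the two ends of the path at ωB97M-V/def2-TZVP//B3LYP-D3(BJ)/def2-SVP in the gas phase. Set against B3LYP-D3(BJ)/def2-SVP, ωB97M-V/def2-TZVP//B3LYP-D3(BJ)/def2-SVP moves the barrier, counted from the minimum at the reactant end of the path, by 0.3 kcal/mol, which counts as about the same, both in electronic energy in the gas phase.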